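`CC(C)=[C:3]1[O:1][C:6](=O)[C@H:9]1C(=O)C(F)(F)F`

Which bonds are made and broken among C3, O1, C6 and C9? You read them from the reaction as drawn: `CC(C)=[C:3]1[O:1][C:6](=O)[C@H:9]1C(=O)C(F)(F)F>>CC(C)=[C:3]=[O:1].O=C(C(F)(F)F)[CH:9]=[C:6]=O`.

As drawn, from left to right, this step is a [2+2] cycloreversion of a 4-alkylidene beta-lactone to two ketenes.

What stands on the left? `CC(C)=[C:3]1[O:1][C:6](=O)[C@H:9]1C(=O)C(F)(F)F` is one molecule with a four-membered ring. Its ring atoms are C3, O1, C6 and C9. C3 carries an exocyclic double bond to a carbon with two methyl groups. C6 is the carbonyl carbon of the lactone. On C9 sits a trifluoroacetyl group, and C9 is a stereocentre as drawn.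

What stands on the right? You find two molecules, each of them a ketene. `CC(C)=[C:3]=[O:1]` has two methyl groups on its terminal carbon, with C3 as its central carbon and O1 as its oxygen. `O=[C:6]=[CH:9]C(=O)C(F)(F)F` has C6 as its central carbon and C9 as its terminal carbon, and the trifluoroacetyl group and a hydrogen stand on C9.

Which bonds are gone? C9-C3 breaks and C6-O1 breaks, and this opens the ring and separates the two molecules. Which bonds are new? The drawing has no bond between atoms that stood apart on the left. Instead, two ring bonds change: C9-C6 rises to a double bond, and O1-C3 rises to a double bond.

Throughout this class one molecule becomes two; the two reaction energies told here are taken between the separate, relaxed molecules of the two sides, as the product side's energy less the reactant side's; the geometries, the harmonic frequencies and the energies all come from one level, B3LYP-D3(BJ)/def2-SVP in the gas phase. The electronic reaction energy of this step, 23.3 kcal/mol, becomes 19.7 kcal/mol with zero-point energy: the correction amounts to -3.6 kcal/mol. The correction is a change in zero-point energy, the energy that every vibration keeps even at absolute zero: one molecule ends as two, so some vibrations have turned into free motion, and the product side holds less zero-point energy. Over 8,144 computed steps of every class in which one molecule becomes two (up to 24 non-hydrogen atoms), the middle one of the corrections is -3.8 kcal/mol; four in five stay between -5.0 kcal/mol and -2.4 kcal/mol; for a step whose class is not counted, that gives: electronic reaction energy less 3.8 kcal/mol, margin 1.4 kcal/mol. In this class by itself 54 steps are counted: a median correction of -4.9 kcal/mol, with four in five from -5.3 kcal/mol to -4.5 kcal/mol; this step lies over that range. On a further step of the class the estimate of the reaction energy with zero-point energy is its electronic reaction energy less 4.9 kcal/mol, give or take 0.4 kcal/mol, that range's farthest reach from its median; neither margin says how accurate a reaction energy is at this level: each measures the spread of the correction. For this step the coarser estimate is 19.5 kcal/mol, the computed value 19.7 kcal/mol: 0.2 kcal/mol away, inside the coarser rule's margin of 1.4 kcal/mol. With the class known, 23.3 kcal/mol less 4.9 kcal/mol comes to 18.4 kcal/mol, which leaves 1.3 kcal/mol to the computed 19.7 kcal/mol, outside the class's margin of 0.4 kcal/mol; of the two the rule by the count of molecules lands nearer.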